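B: What does it cost this radical to bond to its own side chain?

A: Take the structures: `O=S(NC(=O)N(c1[c:2]c(OC)cc(n1)N)C[CH:5]=[CH2:8])(c1cc(c(s1)CCOC)C)=O>>C(OC)Cc1sc(cc1C)S(=O)(NC(N1C[CH:5][CH2:8][c:2]2c1nc(cc2OC)N)=O)=O`. The change drawn is a closure of a six-membered ring by an aryl radical onto an allyl group.

B: Which end of the allyl group does C2 bond to?

A: The terminal methylene, C8. C8-C2 forms and C8-C5 turns into a single bond. As drawn, nothing breaks. In the reactant the open valence sits on C2, and in the product it sits on C5.

B: What stands around those atoms?

A: C2 has two carbon neighbours in its ring. One bears the methoxy group. The other bears the nitrogen that carries the allyl group. C5 is joined to the methylene group on that nitrogen. The same nitrogen also carries a carbonyl group, and that group links on to the sulfonyl group and the thiophene.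

B: So how near are C2 and C8 at the saddle, and how does that compare with the new bond in the product?

A: The calculation places C8-C2 at 2.31 Å at the saddle, with a C8-C2 length of 1.51 Å at the product end of the path.

B: And what has become of the double bond at that point?

A: The optimised structures show C8-C5 at 1.32 Å at the path's reactant end, C8-C5 at 1.34 Å at the transition state and C8-C5 at 1.48 Å at the product end.

B: Then to my question: how high is the climb?

A: For the energies, gas-phase electronic energy is meant, counted from the minimum at the start of the path. Energies and geometries come from a neural network potential named OrbMol v2. The computation yields a 6.5 kcal/mol barrier. The path began from one initial conformer.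

B: And what lies on the product side?

A: The computed step has a reaction energy of -41.9 kcal/mol from start to end of the path. The potential imitates ωB97M-V with def2-TZVPD.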